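In `[CH3:1][OH:4].C[C:9](C)=[N:6]c1ccncc1>>[CH2:1]=[O:4].C[CH:9](C)[NH:6]c1ccncc1` the new bonds are H1-C9 and H4-N6, and the bonds that break are H1-C1 and O4-H4. As drawn, from left to right, this step is an uncatalysed transfer of two hydrogens from an alcohol to an imine. The alcohol on the left is methanol: C1 carries three hydrogens, H1 among them, and O4 carries H4. In the imine, C9 is double-bonded to N6 and carries two methyl groups. N6 also carries a pyridine ring, a six-membered ring with one ring nitrogen, attached through the ring carbon opposite that nitrogen. On this side, N6 and C9 each have no hydrogen. On the right stands formaldehyde, with two hydrogens on C1, and C1-O4 rises to a double bond. Beside it stands the amine, in which C9-N6 drops to a single bond. C9 now carries the former H1 along with its two methyl groups and N6, while N6 carries the former H4 along with C9 and the pyridine ring. H1 passes from carbon to carbon, and H4 passes from oxygen to nitrogen. All four species are drawn neutral, with two molecules on each side. A reaction energy is the difference between the separate, relaxed molecules of the two sides; both levels are run on one set of geometries, from B3LYP-D3(BJ)/def2-SVP; the energies are electronic, in the gas phase. This step's reaction energy is -4.1 kcal/mol at B3LYP-D3(BJ)/def2-SVP and -0.7 kcal/mol at B3LYP-D3(BJ)/def2-TZVP; the shift is +3.4 kcal/mol. Over 168 counted steps of this class, the same change of level shifts the reaction energy by +2.1 kcal/mol in the median, by +1.2 kcal/mol to +3.2 kcal/mol in eight of ten; this step, one of those counted, lies over that span. For a further step in this class, the reaction energy at B3LYP-D3(BJ)/def2-TZVP is estimated as the one at B3LYP-D3(BJ)/def2-SVP plus 2.1 kcal/mol, with a margin of 1.1 kcal/mol, that span's farthest reach from its median; the margin is on the shift between the two levels alone, not on how accurate either level is. Worked on this step, -4.1 kcal/mol plus 2.1 kcal/mol makes -2.0 kcal/mol; at B3LYP-D3(BJ)/def2-TZVP the calculation gives -0.7 kcal/mol; 1.3 kcal/mol apart, outside the margin.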